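`COC[N:7]=[N+:9]=[N-:3].CCC/[CH:8]=[CH:5]/C`

We start from the ring of five atoms in which the bonds change, and we write it on the board atom by atom: N7, N9 and N3 from the azide, C8 and C5 from the alkene. The step as drawn is `COC[N:7]=[N+:9]=[N-:3].CCC/[CH:8]=[CH:5]/C>>CCC[C@@H:8]1[N:7](COC)[N:9]=[N:3][C@H:5]1C`. The step drawn here, read from left to right, is a 1,3-dipolar cycloaddition of an azide to an alkene.

Let us read the left side slowly. The azide is a chain of three nitrogens. N7 stands at the inner end and carries the methoxymethyl group. N9 in the middle bears the formal positive charge, and N3, the free terminus, bears the formal negative charge. In the alkene, C8 carries the propyl chain and C5 carries the methyl group, and the drawing places these two groups trans across the C8-C5 double bond.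

Now the right side. N7 is bonded to C8 and N3 is bonded to C5, so a ring closes. Walking round it from N7, we meet N9, N3, C5 and C8, and then we are back at N7. Two bonds form, N7-C8 and N3-C5. C8-C5 drops to a single bond, and N7-N9 drops to a single bond as well. N9-N3 is drawn double on both sides. The formal charges are gone from the drawing on the right, and C8 and C5 are now stereocentres.

Before any height goes on the board, we fix our conventions: unless something else is named, barriers are counted from the complex of the two partners and given in electronic energy, in the gas phase, at B3LYP-D3(BJ)/def2-SVP. For the bonds, charges are IAO charges and bond orders are Wiberg bond orders in the IAO basis.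

We put our fingers on the two pairs of atoms, N7 and C8, N3 and C5. 25% into the stretch of the path in which the bonds change, the electronic energy at B3LYP-D3(BJ)/def2-SVP in the gas phase stands at 17.5 kcal/mol above the complex of the two partners; N7-C8 is 2.34 Å long (bond order 0.15), N3-C5 is 2.36 Å long (0.16).

Where does the transition state lie? The transition state lies at 43% of the stretch of the path in which the bonds change.

How high is it? The climb to it comes out as a barrier of 20.1 kcal/mol at B3LYP-D3(BJ)/def2-SVP in the gas phase, in electronic energy, above the complex of the two partners. Beside that number we write a barrier of 24.2 kcal/mol at ωB97M-V/def2-TZVP//B3LYP-D3(BJ)/def2-SVP in the gas phase, in electronic energy, above the complex of the two partners.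

How far have the two forming bonds come at the transition state? The two forming bonds have made 34% of their change in bond order at the transition state, on average: by that measure (under 40% early, over 60% late) it is early; where it lies on the way, in per cent of the stretch, is another measure. Along the path the bonds change in one stage.

Beyond the transition state, we stay with N7-C8 and N3-C5. 97% into the stretch of the path in which the bonds change, the electronic energy at B3LYP-D3(BJ)/def2-SVP in the gas phase stands at 10.2 kcal/mol below the complex of the two partners; N7-C8 is 1.64 Å long (bond order 0.87), N3-C5 is 1.55 Å long (0.93). From the point at 97% of that stretch the energy has 11.8 kcal/mol yet to fall to the minimum at the product end of the path. The calculation gives a -22.0 kcal/mol reaction energy at B3LYP-D3(BJ)/def2-SVP in the gas phase, in electronic energy, between the minima at the two ends of the path.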